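`[Pd:2]([C@@H:5]([CH2:3]c1ccc(s1)C1c2c(CON=1)cccc2)C(OC)=O)([Br:6])<-[P:4](C(C)(C)C)(C(C)(C)C)C`

Our organic partner is a short carbon chain hanging from palladium. C5 sits on Pd2 and carries a methyl ester and one hydrogen. Its neighbour C3 carries H3, a second hydrogen and a thiophene. The far side of that thiophene bears a ring, fused to benzene, in which an oxygen and a nitrogen are bonded to each other. Here is the whole step on the board.

`[Pd:2]([C@@H:5]([CH2:3]c1ccc(s1)C1c2c(CON=1)cccc2)C(OC)=O)([Br:6])<-[P:4](C(C)(C)C)(C(C)(C)C)C>>[PdH:2]<-1([Br:6])(<-[CH:5](C(=O)OC)=[CH:3]1c1sc(cc1)C1=NOCc2ccccc21)<-[P:4](C(C)(C)C)(C(C)(C)C)C`

The drawing shows a beta-hydride elimination at palladium. In the starting complex Pd2 carries di-tert-butylmethylphosphine and bromide. Behind both geometries and energies stands OrbMol v2, which is a neural network potential. By the drawing, Pd2-H3 forms, and C3-H3 breaks; C3 joins Pd2 as part of the bound alkene. The ester stays on C5, the thiophene stays on C3, C3 keeps its other hydrogen, and the fused ring system rides along untouched.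

Now we put some open questions on the board. Does anything reach the metal before H3 leaves C3? It is not drawn, but at the start H3 and C3 are already held by Pd2, an agostic contact. Where do the groups stand around the metal as we go from one end to the other? At the start C5 stands across Pd2 from P4, at the end the former H3 from Br6; rearranged forms were not computed. And which way do the ester and the thiophene point on the finished alkene? The bound alkene ends with its two groups on one side of the double bond.

Next we follow H3 on its way from carbon to metal. How far has it travelled at the saddle point? C3-H3 is 1.21 Å in the first minimum and 1.64 Å at the saddle. Pd2-H3 is 1.57 Å at the saddle point and 1.53 Å in the second minimum. We then turn to the metal and the chain it grips. Pd2-C3 is 2.29 Å in the first minimum and 2.24 Å in the transition state. Pd2-C5 is 2.04 Å in the first minimum, 2.14 Å at the saddle and 2.27 Å in the second minimum. C5-C3 is 1.49 Å in the first minimum, 1.41 Å at the saddle and 1.37 Å in the second minimum. Finally we check the other groups on the metal. Pd2-P4 is 2.36 Å in the first minimum, 2.31 Å in the transition structure and 2.26 Å in the second minimum. Pd2-Br6 goes from 2.44 Å through 2.49 Å in the transition state to 2.53 Å.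

OrbMol v2 aims to copy ωB97M-V/def2-TZVPD, and a small network trained at this level on like steps corrected its electronic energies. We turn to the energies now, with the alkyl complex as our reference point. The zero is the first minimum, with gas-phase electronic energy, if nothing else is said. On the board we write a climb of 2.1 kcal/mol in electronic energy to the saddle point. The barrier belongs to one initial conformer. Counted from the start, the final form is 2.0 kcal/mol lower in electronic energy. The thermal terms stem from the potential without the correction. With those terms in hand we add 1.0 kcal/mol as the free energy of activation at 298 K and one atmosphere (low modes treated after Grimme), and the free energy of the step at 298 K comes to -2.6 kcal/mol. One barrier of the step, forward or back, lies near the method's error. The electronic energies include no zero-point energy, and a hydrogen moves in this step.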